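`CC(C)/[CH:8]=[S+:6]/[O-:3].O=[N+]([O-])c1cccc([C:5]#[CH:2])c1`

The question: how high is the barrier of the step below, and what does that figure depend on?

C8 carries an isopropyl group and one hydrogen and is double-bonded to S6, which bears a formal positive charge and is joined to O3, which bears a formal negative charge. On the alkyne, C5 carries the nitrophenyl ring, and C2 is the terminal carbon with its hydrogen. The step as drawn is `CC(C)/[CH:8]=[S+:6]/[O-:3].O=[N+]([O-])c1cccc([C:5]#[CH:2])c1>>CC(C)[C@@H:8]1[S:6][O:3][CH:2]=[C:5]1c1cccc([N+](=O)[O-])c1`. The step drawn here, read from left to right, is a 1,3-dipolar cycloaddition of a sulfine (a thiocarbonyl oxide) to an alkyne. Two bonds form, C8-C5 and O3-C2, and a ring of five atoms closes through C8, S6, O3, C2 and C5. C8-S6 drops to a single bond, and the triple bond of the alkyne becomes the double bond of the ring.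

The forecaster reasoned that the nitro group would lower the unoccupied orbital of the alkyne and make it a more willing partner. The forecaster judged the sulfine a sluggish dipole with a tightly held oxygen end. The triple bond would have to bend, and the aryl ring would have to twist somewhat out of conjugation. The forecaster concluded that these costs would offset the activation of the alkyne. For the reaction energy, the forecaster reasoned that trading two pi bonds for two sigma bonds should release much energy. It expected the weak sulfur-oxygen bond and the lost zwitterionic stabilisation of the sulfine to temper that gain.

What follows is electronic energy at ωB97M-V/def2-TZVP on geometries from B3LYP-D3(BJ)/def2-SVP in the gas phase wherever nothing else is named, with each barrier counted from the separated molecules. On that count the calculation puts the step at a barrier of 20.6 kcal/mol in electronic energy above the separated molecules at ωB97M-V/def2-TZVP//B3LYP-D3(BJ)/def2-SVP in the gas phase. The blind forecast of 22.0 kcal/mol for the barrier in electronic energy above the separated molecules at ωB97M-V/def2-TZVP//B3LYP-D3(BJ)/def2-SVP in the gas phase was 1.4 kcal/mol too high, which counts as a hit.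

Zero-point energy comes next, with a barrier of 21.5 kcal/mol in electronic energy with zero-point energy above the separated molecules at ωB97M-V/def2-TZVP//B3LYP-D3(BJ)/def2-SVP in the gas phase. The enthalpy of activation is the difference in enthalpy between the transition state and the starting point, which is electronic energy corrected for zero-point and thermal motion. Enthalpy places the step at a barrier of 21.1 kcal/mol in enthalpy above the separated molecules at ωB97M-V/def2-TZVP//B3LYP-D3(BJ)/def2-SVP in the gas phase. Free energy gives a barrier of 34.1 kcal/mol in free energy (harmonic, 1 atm) above the separated molecules at ωB97M-V/def2-TZVP//B3LYP-D3(BJ)/def2-SVP in the gas phase. The treatment of low modes enters with a barrier of 35.7 kcal/mol in free energy (low modes after Grimme, 1 atm) above the separated molecules at ωB97M-V/def2-TZVP//B3LYP-D3(BJ)/def2-SVP in the gas phase. The standard state is the last term, with a barrier of 32.2 kcal/mol in free energy (harmonic, 1 M) above the separated molecules at ωB97M-V/def2-TZVP//B3LYP-D3(BJ)/def2-SVP in the gas phase and a barrier of 33.8 kcal/mol in free energy (low modes after Grimme, 1 M) above the separated molecules at ωB97M-V/def2-TZVP//B3LYP-D3(BJ)/def2-SVP in the gas phase.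

Counted from the complex of the two partners the barrier in electronic energy at B3LYP-D3(BJ)/def2-SVP in the gas phase is 8.1 kcal/mol higher than counted from the separated molecules. Keep basis-set superposition in mind: with a double-zeta basis, partners that sit close use each other's basis functions, so the complex and the saddle point both come out a few kcal/mol too low relative to the separated molecules. The calculation finds a barrier of 25.9 kcal/mol in electronic energy above the complex of the two partners at ωB97M-V/def2-TZVP//B3LYP-D3(BJ)/def2-SVP in the gas phase. The same zero carries a barrier of 28.4 kcal/mol in free energy (harmonic, 1 atm) above the complex of the two partners at ωB97M-V/def2-TZVP//B3LYP-D3(BJ)/def2-SVP in the gas phase.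

The last question is where the step leads. The path ends with a reaction energy in electronic energy between the minima at the two ends of the path at ωB97M-V/def2-TZVP//B3LYP-D3(BJ)/def2-SVP in the gas phase that comes to -48.0 kcal/mol. The geometry method returns a reaction energy in electronic energy between the minima at the two ends of the path at B3LYP-D3(BJ)/def2-SVP in the gas phase that comes to -59.1 kcal/mol. The separated sides show a reaction energy in electronic energy between the separate, relaxed molecules of the two sides at ωB97M-V/def2-TZVP//B3LYP-D3(BJ)/def2-SVP in the gas phase that comes to -53.4 kcal/mol. The blind forecast of -38.0 kcal/mol for the reaction energy in electronic energy between the separate, relaxed molecules of the two sides at ωB97M-V/def2-TZVP//B3LYP-D3(BJ)/def2-SVP in the gas phase was 15.4 kcal/mol too high.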